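`C=C[N:2]=[N+:4]=[N-:1].C[C:5]#[C:7]c1ccccn1>>C=C[n:2]1[n:4][n:1][c:5](C)[c:7]1-c1ccccn1`

`C=C[N:2]=[N+:4]=[N-:1].CC(=O)OC[C:7]#[C:5]C>>C=C[n:2]1[n:4][n:1][c:5](C)[c:7]1COC(C)=O`

Read from left to right, both reactions drawn here are of one class: each is a 1,3-dipolar cycloaddition of an azide to an alkyne.

The single change between the two structures is the group on C7 of the alkyne: a pyridine ring in the 2-pyridyl member, an ester-bearing chain in the acetoxymethyl member. The 2-pyridyl group is joined to C7 through the ring carbon next to the ring nitrogen; the acetoxymethyl group is joined through a methylene carbon whose oxygen carries an acetyl group. This group sits directly on a reacting atom, one that takes on a new bond. The other alkyne carbon, C5, carries a methyl group in both members. The azide is the same molecule in both, vinyl azide: a chain of three nitrogen atoms with the vinyl group on N2, N4 in the centre with a formal positive charge, and N1 at the end with a formal negative charge. In both members N2-C7 forms and N1-C5 forms, and no bond breaks as drawn. C7-C5, a triple bond in the alkyne, stands in the product as a ring bond, as does N4-N1. The products are triazoles, five-membered rings of three adjacent nitrogen atoms and two carbon atoms. Each carries the vinyl group on N2 and the methyl group on C5, and the varied group on C7 stands next to N2 in the ring.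

The zero of both barriers is the separated molecules; the energies at both levels rest on the geometries optimised at B3LYP-D3(BJ)/def2-SVP; a gap is called only where it is larger than 1.0 kcal/mol; the numbers compared are electronic energies in the gas phase. At B3LYP-D3(BJ)/def2-SVP, the 2-pyridyl member has a barrier of 13.2 kcal/mol and the acetoxymethyl member one of 14.3 kcal/mol, a gap of 1.1 kcal/mol with the 2-pyridyl member as the lower. The 2-pyridyl member's barrier stands at 20.3 kcal/mol and the acetoxymethyl member's at 20.5 kcal/mol at ωB97M-V/def2-TZVP; the gap, 0.2 kcal/mol, is too close to call. Set against B3LYP-D3(BJ)/def2-SVP, ωB97M-V/def2-TZVP moves the 2-pyridyl member's barrier by +7.1 kcal/mol and the acetoxymethyl member's by +6.2 kcal/mol; taken as the acetoxymethyl member's barrier less the 2-pyridyl member's, the gap is +1.1 kcal/mol at B3LYP-D3(BJ)/def2-SVP and +0.2 kcal/mol at ωB97M-V/def2-TZVP, a move of 0.9 kcal/mol. Across 420 counted pairs of 327 reactions in this class, the same change of level moves a barrier by 6.0 kcal/mol in the median and a pair's gap by 0.4 kcal/mol, sizes without sign; eight of ten gaps move by 0.7 kcal/mol or less; where the gap is called at B3LYP-D3(BJ)/def2-SVP, in 226 pairs, the order holds at ωB97M-V/def2-TZVP in 192, turns in 1 and is too close to call in 33; the count takes in this pair too. If a further pair of this class is in question, carry the gap over from B3LYP-D3(BJ)/def2-SVP to ωB97M-V/def2-TZVP unchanged and allow 0.7 kcal/mol, which covers eight cases of ten; a single barrier is another matter: its median move, 6.0 kcal/mol, is at least twice the gap's, 0.4 kcal/mol; none of these numbers says how accurate either level is. This pair's own move of the gap, 0.9 kcal/mol, lies beyond the 0.7 kcal/mol that covers eight cases of ten; and the order that is called at B3LYP-D3(BJ)/def2-SVP cannot be called at ωB97M-V/def2-TZVP.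

How often such an estimate holds was counted on some computed cases of the class; for further cases it may hold less often.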